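The reactant `Cl[C:9]1=[C:8](Oc2ccccc2)[O:7][C:1](=[O:10])[C:5]1=[O:6]` is a five-membered ring of four carbons and one oxygen. O7 is the ring oxygen, and it links C1, a carbonyl carbon bearing O10, to C8, which carries the phenoxy group. C8 is joined by the ring's one carbon-carbon double bond to C9, the carbon that bears chlorine. C9 is bonded in turn to C5, a ketone carbon bearing O6, and C5 closes the ring through its bond to C1. The two carbonyl carbons thus stand side by side. Besides O10, C1 is bonded to the ring atoms O7 and C5 alone.

The reaction as drawn is `Cl[C:9]1=[C:8](Oc2ccccc2)[O:7][C:1](=[O:10])[C:5]1=[O:6]>>[O+:10]#[C-:1].Cl[C:9]([C:8](Oc1ccccc1)=[O:7])=[C:5]=[O:6]`. Read from left to right, it takes C1 and O10 out of the ring as carbon monoxide. For that, C1 has to give up both of its ring bonds: O7-C1 breaks and C1-C5 breaks, and C1-O10 rises to a triple bond. What remains is an open chain. O7 is now the carbonyl oxygen on C8, as O7-C8 rises to a double bond. C9-C8 drops to a single bond, and C5-C9 rises to a double bond. C5 then has double bonds to both C9 and O6, which makes this fragment a ketene, with the chlorine and the phenyl ester group on C9. The phenoxy group and the chlorine stay on C8 and C9 from start to end. As drawn, no bond forms between atoms that were apart: the two breaks aside, each change is one of order on a bond already present. The height of the saddle point between the ring and the two fragments is the open question.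

Each number in a solvent rests on single points at the gas-phase geometries, in electronic energy at B3LYP-D3(BJ)/def2-SVP, and is set against the gas phase; the barrier is counted from the minimum at the reactant end of the path; up to 0.5 kcal/mol counts as about the same. The calculation gives a barrier of 20.5 kcal/mol in the gas phase for this loss of carbon monoxide. In acetonitrile the conductor-like model raises the barrier by 3.3 kcal/mol and SMD raises it by 4.4 kcal/mol. In toluene the conductor-like model raises the barrier by 1.8 kcal/mol and SMD raises it by 2.7 kcal/mol. In the conductor-like model the barrier comes out 1.5 kcal/mol higher in acetonitrile than in toluene. By charge is meant the IAO charge. The labelled atoms are C1, C5, C9, C8 and O7 of the ring as drawn, with the carbonyl oxygens O10 on C1 and O6 on C5: at them O7-C1 and C1-C5 break, O7-C8 and C5-C9 rise to double bonds, C9-C8 drops to a single bond and C1-O10 rises to a triple bond. At the transition state the labelled atoms bear about as much charge, signs aside, as at the reactant end of the path. Of every 100 steps computed alike whose labelled atoms bear about as much charge, signs aside, at the transition state, acetonitrile in the conductor-like model lowers the barrier in 51, leaves it about the same in 33 and raises it in 16: this step is one of the 16 with the higher barrier; in SMD acetonitrile raises this step's barrier.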